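`FC(F)(F)c1ccc(/[CH:5]=[CH:6]/[CH2:2][SiH3:8])cc1>>FC(F)(F)c1ccc([C@@H:5]([CH:6]=[CH2:2])[SiH3:8])cc1`

`CC(C)C/[CH:5]=[CH:6]/[CH2:2][SiH3:8]>>CC(C)C[C@@H:5]([CH:6]=[CH2:2])[SiH3:8]`

As drawn, from left to right, either reaction is a 1,3-silyl shift of an allylsilane.

Both reactions share the same working part: a chain of three carbons, C2, C6 and C5, with a silyl group at one end. In each starting molecule, silicon Si8 carries three hydrogens and is bonded to the methylene carbon C2. C2 is bonded to C6, and C6 and C5 form a trans double bond. In each reaction, the Si8-C5 bond forms and the Si8-C2 bond breaks. C2-C6 rises to a double bond and C6-C5 drops to a single bond.

The one group that changes stands directly on C5, an atom of the new bond to silicon. In the 4-(trifluoromethyl)phenyl member, C5 is bonded to a benzene ring, and the trifluoromethyl group stands para to that link, further off from the reacting atoms. In the isobutyl member, C5 is bonded to the methylene carbon of a branched, saturated chain of four carbons. Each product has a terminal vinyl group, with C2 as its methylene end. C5 now carries silicon, one hydrogen, the vinyl group and the member's own group, which makes it a stereocentre.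

At 1.0 kcal/mol or less a gap counts as too close to call; all barriers here come from one level, B3LYP-D3(BJ)/def2-SVP, in the gas phase; the geometries come from B3LYP-D3(BJ)/def2-SVP for both kinds of energy, the harmonic frequencies from the same level; a barrier means, for both members, the height above the reactant at its lowest located minimum; a free energy here means 298.15 K and an ideal gas at 1 atm for every molecule.

In electronic energy the calculation gives 47.5 kcal/mol for the 4-(trifluoromethyl)phenyl member and 51.1 kcal/mol for the isobutyl member: the two lie 3.6 kcal/mol apart, and the 4-(trifluoromethyl)phenyl member has the lower barrier.

In free energy the barrier is 48.1 kcal/mol for the 4-(trifluoromethyl)phenyl member and 51.1 kcal/mol for the isobutyl member; the 4-(trifluoromethyl)phenyl member's is the lower by 3.0 kcal/mol.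

Between electronic energy and free energy the two barriers move by +0.6 kcal/mol (the 4-(trifluoromethyl)phenyl member) and 0.0 kcal/mol (the isobutyl member); the isobutyl member's barrier less the 4-(trifluoromethyl)phenyl member's makes a gap of +3.6 kcal/mol before the change and of +3.0 kcal/mol after, a move of 0.6 kcal/mol.

Across 257 counted pairs of 198 reactions in this class, 0.4 kcal/mol is the median size of a barrier's move and 0.3 kcal/mol that of a gap's; eight of ten gaps move by 0.6 kcal/mol or less; among the 166 pairs with a called gap in electronic energy the order is the same in free energy for 153, the other way round for none and too close to call for 13; this pair is among those counted.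

Should a further pair of this class come up, the gap in electronic energy carries over to free energy as it is, within 0.6 kcal/mol in eight cases of ten; a single barrier moves further, though by less than twice as much: 0.4 kcal/mol in the median against 0.3 kcal/mol; these numbers are on the change of the kind of energy alone, not on how true the harmonic treatment is.

For this pair the gap's move is 0.6 kcal/mol: within the 0.6 kcal/mol that covers eight cases of ten; and the order stands: the lower barrier is the 4-(trifluoromethyl)phenyl member's in electronic energy and in free energy.

How often such an estimate holds was counted on some computed cases of the class; for further cases it may hold less often.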